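`O=c1n(ncc([c:5]1[Cl:2])Cl)CC(N1CCN(c2ccc(C(C)=O)cc2F)CC1)=O.c1c[n-:4]cc1`

The forecaster reasoned first that C5 of the substrate would be the strongly electrophilic spot in this reaction: `O=c1n(ncc([c:5]1[Cl:2])Cl)CC(N1CCN(c2ccc(C(C)=O)cc2F)CC1)=O.c1c[n-:4]cc1>>c1ccc[n:4]1-[c:5]1c(cnn(CC(=O)N2CCN(CC2)c2c(cc(C(C)=O)cc2)F)c1=O)Cl.[Cl-:2]`. The change drawn is an attack of an anion on a halogen-bearing aromatic carbon. The substrate holds a six-membered ring with two adjacent nitrogens, a carbonyl group and two chlorine-bearing carbons. C5 bears Cl2 and stands next to the carbonyl carbon of that ring. The pyrrolide is a five-membered ring anion. Its formal negative charge sits on N4. C5-N4 forms and C5-Cl2 breaks, both at the same ring carbon.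

The forecaster reasoned, mistakenly, that negative charge from the attack could flow onto the carbonyl oxygen and that this would make C5 the activated position; charge from attack at C5 spreads instead onto the other chlorine-bearing carbon and the ring's imine nitrogen. The forecaster judged the pyrrolide a potent nucleophile and chloride a good leaving group. The forecaster expected C5-N4 in the transition structure to sit short of a van der Waals contact but longer than in the product. The forecaster reasoned that the ring would absorb much of the charge and that chloride would depart late, so C5-Cl2 should be stretched at the transition state. The forecaster reasoned that the two partners would begin bound by electrostatic contact and that part of this binding would be given up at the attack geometry. Loss of aromatic character in the ring should cost energy too. The forecaster concluded that these costs and the activated ring should set the barrier.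

Now to the calculation. Energies and structures were computed with the neural network potential OrbMol v2. For what comes below, numbers mean gas-phase free energy (low modes after Grimme, at 298 K and 1 atm), measured from the two partners' complex, if nothing else is said. The step as drawn has a 7.4 kcal/mol barrier. The blind forecast of 11.0 kcal/mol for the barrier lies 3.6 kcal/mol over the calculated value. On the balance of the whole step, the computation gives a reaction energy that comes to -24.8 kcal/mol from one end of the path to the other, with the products still together as one complex. The path was traced from a single starting conformer.

Turning to the two partners and the two bonds, charges and Wiberg bond orders are from GFN2-xTB. As for the partners, the pyrrolide has given up charge at the transition state, and the substrate has taken up charge at the transition state. On the nitrogen side, the computed geometry has a C5-N4 length of 1.40 Å at the path's product end. Beside it stand a C5-N4 bond order of 0.36 at the saddle and a C5-N4 distance of 2.04 Å at the saddle point. The guess of 1.95 Å for C5-N4 is 0.09 Å shorter than the calculated value. On the chlorine side, the computed structure shows C5-Cl2 of length 1.71 Å in the path's first minimum. Opposite that stand a C5-Cl2 bond order of 0.98 at the saddle and a C5-Cl2 distance of 1.73 Å at the saddle point. The guess of 1.95 Å for C5-Cl2 is 0.22 Å longer than the calculated value. The potential mimics ωB97M-V/def2-TZVPD. To agree with DFT on like steps, the energy of the saddle point was lowered by three tenths of a kcal/mol.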